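What can be read off the drawing before any number is asked for? In the reactant `[H]/N=C(N)\[CH:7]=[C:3](\[NH2:4])[CH2:8]C`, C3 carries the amino nitrogen N4 and the ethyl group, which is attached through its methylene carbon C8. C3 is drawn with a double bond to C7, and C7 bears one hydrogen and the amidine group. In the product `[H]/N=C(/N)[CH:7]([C-:3]=[NH2+:4])[CH2:8]C`, the ethyl group stands on C7. C3 keeps only two neighbours, C7 and N4, and it is drawn with a negative formal charge beside a positive one on N4. So C8-C7 forms and C8-C3 breaks. C8, C3 and C7 make up a three-membered ring at the transition state, while N4 stays outside it.

What would one expect from this alone? The forecaster reasoned that the product is a carbon with two neighbours, helped only by its amino nitrogen, and that it should lie high above the conjugated reactant. It reasoned that the return from the product would need only a small push, so the forward barrier should be the reaction energy plus a small increment. On such a steep climb the forecaster expected a late transition state. The forecaster thought that C8-C3 would have to lengthen before C8 could reach C7, so the breaking should run before the forming. It also expected a single motion over one saddle, with no intermediate.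

To test any of this, the conventions have to be fixed: barriers are counted from the minimum at the reactant end of the path; unless something else is named they are given in electronic energy, in the gas phase, at B3LYP-D3(BJ)/def2-SVP, and bond orders are Wiberg bond orders in the IAO basis.

Where do the atoms stand at the start of the stretch? The thing to look at is the distance from C8 to each of its two partners: 1% into the stretch of the path in which the bonds change, the electronic energy at B3LYP-D3(BJ)/def2-SVP in the gas phase stands at 40.8 kcal/mol above the minimum at the reactant end of the path; C8-C7 is 2.32 Å long (bond order 0.03), C8-C3 is 1.63 Å long (0.93).

How high is the top? The path's own summit corresponds to a barrier of 79.5 kcal/mol in electronic energy above the minimum at the reactant end of the path at B3LYP-D3(BJ)/def2-SVP in the gas phase. Does a second functional on the same geometry say something else? It yields a barrier of 78.4 kcal/mol in electronic energy above the minimum at the reactant end of the path at ωB97M-V/def2-TZVP//B3LYP-D3(BJ)/def2-SVP in the gas phase. On the height, then, the blind forecast of 66.0 kcal/mol for the barrier in electronic energy above the minimum at the reactant end of the path at B3LYP-D3(BJ)/def2-SVP in the gas phase was 13.5 kcal/mol too low.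

Where on the stretch does the summit lie? In the calculation, the transition state comes at 48% of the stretch of the path in which the bonds change. The blind forecast that the transition state would be late does not hold: judged by how far the bond changes have come, the transition state is central.

What does the ethyl carbon look like beyond the top? The same two distances are the ones to watch, now on the product side: 75% into the stretch of the path in which the bonds change, the electronic energy at B3LYP-D3(BJ)/def2-SVP in the gas phase stands at 65.4 kcal/mol above the minimum at the reactant end of the path; C8-C7 is 1.84 Å long (bond order 0.76), C8-C3 is 2.14 Å long (0.16).

Which of the two bonds to C8 changes sooner? What has to be known is where each passes the midpoint of its own change. The computed bond orders say that C8-C3 reaches half of its change at 45% of the stretch of the path in which the bonds change, and that C8-C7 reaches half of its change at 51% of that stretch. As to the sequence, the blind forecast that C8-C3 would change before C8-C7 along the path has the numbers leaning in its favour: they put C8-C3 ahead, though not by enough on every measure for a firm call.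

One question remains: is there any pause between the changes? Regarding the form of the path, the forecast that the path would run in one stage holds: along the path the bonds change in one stage.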